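What is the barrier of the step below, and how does its value depend on the kind of energy quoted?

The reactant `COB(OC)[C:7]1=[CH:2][C@@:5]2(C)[N:8]=[N:11][C@@H:10]1[N:1]=[N:9]2` is a bicycle with two bridgeheads: C5 carries a methyl group and C10 carries a hydrogen. The dimethoxyboryl group sits on C7, which is bonded to C10 and double-bonded to C2. C2 carries a hydrogen and is bonded to C5. One azo unit, N1 and N9, links C10 to C5, and a second, N11 and N8, links them as well. The step as drawn is `COB(OC)[C:7]1=[CH:2][C@@:5]2(C)[N:8]=[N:11][C@@H:10]1[N:1]=[N:9]2>>COB(OC)[c:7]1[cH:10][n:11][n:8][c:5](C)[cH:2]1.[N:1]#[N:9]`. Bonds C5-N9 and N1-C10 break, N1 and N9 leave as dinitrogen, and a six-membered ring remains with the boron group on C7. As drawn, from left to right, this step is a retro-Diels-Alder loss of dinitrogen from the bicyclic adduct of an azine and an alkyne.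

From these structures one would expect an easy, strongly downhill step. The forecaster reasoned that C5-N9 and N1-C10 would break in concert. It reasoned that the ring would become aromatic as the nitrogen bridge departed. The forecaster expected a low barrier since both bonds should be only partly stretched at the saddle point. Free dinitrogen should be the most stable fragment one could expel. The forecaster concluded that an aromatic ring and that triple bond should release a great deal of energy.

Now the height of the climb. Here the level is ωB97M-V/def2-TZVP//B3LYP-D3(BJ)/def2-SVP in the gas phase, energies are told in electronic energy and a barrier is measured from the reactant at its lowest located minimum, save where something else is named. The calculation gives a 3.1 kcal/mol barrier above the reactant at its lowest located minimum, in electronic energy at ωB97M-V/def2-TZVP//B3LYP-D3(BJ)/def2-SVP in the gas phase. The blind forecast of 12.0 kcal/mol for the barrier in electronic energy above the reactant at its lowest located minimum at ωB97M-V/def2-TZVP//B3LYP-D3(BJ)/def2-SVP in the gas phase came out 8.9 kcal/mol too high.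

From this starting value, the kinds of energy can be taken in turn. Zero-point vibration comes in next, and the climb stands as a 2.2 kcal/mol barrier above the reactant at its lowest located minimum, in electronic energy with zero-point energy at ωB97M-V/def2-TZVP//B3LYP-D3(BJ)/def2-SVP in the gas phase. One kind further on comes a 2.2 kcal/mol barrier above the reactant at its lowest located minimum, in enthalpy at ωB97M-V/def2-TZVP//B3LYP-D3(BJ)/def2-SVP in the gas phase. Free energy then enters with a 2.2 kcal/mol barrier above the reactant at its lowest located minimum, in free energy (harmonic, 1 atm) at ωB97M-V/def2-TZVP//B3LYP-D3(BJ)/def2-SVP in the gas phase. Going from electronic energy to free energy (harmonic, 1 atm) at B3LYP-D3(BJ)/def2-SVP in the gas phase moves the barrier, counted from the reactant at its lowest located minimum, by 0.9 kcal/mol: the two values count as about the same. The treatment of the low modes gives a 2.1 kcal/mol barrier above the reactant at its lowest located minimum, in free energy (low modes after Grimme, 1 atm) at ωB97M-V/def2-TZVP//B3LYP-D3(BJ)/def2-SVP in the gas phase.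

The standard state of a free energy for a dissolved species is the fixed reference concentration to which that free energy refers. With this reference, the harmonic treatment brings a 2.2 kcal/mol barrier above the reactant at its lowest located minimum, in free energy (harmonic, 1 M) at ωB97M-V/def2-TZVP//B3LYP-D3(BJ)/def2-SVP in the gas phase. The low-mode treatment brings a 2.1 kcal/mol barrier above the reactant at its lowest located minimum, in free energy (low modes after Grimme, 1 M) at ωB97M-V/def2-TZVP//B3LYP-D3(BJ)/def2-SVP in the gas phase.

Where the step leads is the last question. The path ends with a reaction energy of -61.2 kcal/mol between the minima at the two ends of the path, in electronic energy at ωB97M-V/def2-TZVP//B3LYP-D3(BJ)/def2-SVP in the gas phase. It also carries a reaction energy of -60.0 kcal/mol between the minima at the two ends of the path, in electronic energy at B3LYP-D3(BJ)/def2-SVP in the gas phase. The step has a reaction energy of -58.2 kcal/mol between the separate, relaxed molecules of the two sides, in electronic energy at ωB97M-V/def2-TZVP//B3LYP-D3(BJ)/def2-SVP in the gas phase. The blind forecast of -60.0 kcal/mol for the reaction energy in electronic energy between the separate, relaxed molecules of the two sides at ωB97M-V/def2-TZVP//B3LYP-D3(BJ)/def2-SVP in the gas phase came out 1.8 kcal/mol too low, which counts as a hit.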